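Which bonds change in `O[CH:6]1O[C:5](=[O:9])C[CH:8]1[OH:2]>>O[CH:6]1O[C:5]1(C[CH:8]=[O:2])[OH:9]`, and how far does its barrier move between two kinds of calculation?

C5-C6 and O9-H2 have to be made, and C6-C8 and O2-H2 have to be broken. This step is classed by the bonds that change in it: a carbon-carbon bond forms, a hydrogen-oxygen bond forms, a carbon-carbon bond breaks, a hydrogen-oxygen bond breaks, a carbon-oxygen single bond becomes a double bond and a carbon-oxygen double bond becomes a single bond; the other members are steps that start from one molecule, taken from two public data sets and computed anew, that share this pattern. Membership goes by the changing bonds and by which of them share an atom, not by what else the molecule bears; the largest member has 10 non-hydrogen atoms.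

Let us take the reactant as drawn. It is a lactone with a ring of five atoms: C5, C6, C8, a ring oxygen and a methylene carbon. C5 is the carbonyl carbon, double-bonded to O9 and joined to the ring oxygen and the methylene carbon. C6 stands between the ring oxygen and C8, and it bears a hydroxyl group and one hydrogen. C8 bears the methylene carbon, one hydrogen and the hydroxyl group O2-H2. The two carbons of the new bond, C5 and C6, are both attached to the ring oxygen. The loss of C6-C8 opens the ring of five. C8-O2 rises to a double bond, and C5-O9 drops to a single bond.

The product holds a new oxirane, a ring of three atoms: C5, C6 and the ring oxygen. C5 now bears the hydroxyl group O9-H2 and a side chain, in which the methylene carbon leads to the aldehyde carbon C8. C6 now bears C5 in place of C8.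

Electronic energies in the gas phase, barriers from the minimum at the reactant end of the path; both levels on geometries from B3LYP-D3(BJ)/def2-SVP. This step's barrier reads 81.9 kcal/mol at B3LYP-D3(BJ)/def2-SVP and 86.7 kcal/mol at ωB97M-V/def2-TZVP, a move by +4.8 kcal/mol. In its class, 178 steps computed alike, the same change comes to +4.3 kcal/mol in the median and to between +1.9 kcal/mol and +7.0 kcal/mol in eight of ten: this step lies inside that span. An estimate for a next step of the class computed alike: its barrier at B3LYP-D3(BJ)/def2-SVP and the class's median on top, 2.7 kcal/mol either way, for the barrier at ωB97M-V/def2-TZVP; eight of ten or more of the counted steps bear that out. If nothing is added, this step's barrier at B3LYP-D3(BJ)/def2-SVP is 4.8 kcal/mol off the one at ωB97M-V/def2-TZVP; the class's median added gives a sum of 86.2 kcal/mol, 0.5 kcal/mol away: within the allowance. The 178 steps counted include this step.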